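`Fc1ccc([C:7]#[N+:9][CH2-:1])cc1.c1coc(C[C:2]#[CH:4])n1>>Fc1ccc([C:7]2=[N:9][CH2:1][CH:4]=[C:2]2Cc2ncco2)cc1`

`Fc1ccc([C:7]#[N+:9][CH2-:1])cc1.COCC[C:2]#[CH:4]>>COCC[C:2]1=[CH:4][CH2:1][N:9]=[C:7]1c1ccc(F)cc1`

Read from left to right, both reactions drawn here are of one class: each is a 1,3-dipolar cycloaddition of a nitrile ylide to an alkyne.

The single change between the two structures lies in the alkyne: the oxazol-2-yl member carries an oxazol-2-yl group where the methoxymethyl member carries a methoxymethyl group. In both alkynes this group stands on a methylene carbon, and that methylene is bonded to C2, one end of the triple bond. C4, the other end, is terminal and bears a hydrogen. The changed group therefore sits on no reacting atom but on a neighbour of one: a single methylene lies between it and C2. The partner is the same in both members, a nitrile ylide. Its C7 bears a phenyl ring with fluorine in the para position, and its chain runs from C7 through N9, which has a formal positive charge, to C1, a methylene end with a formal negative charge. Two bonds form, C7-C2 and C1-C4, and no bond breaks as drawn. C2-C4, triple in the alkyne, is double in the product. The carbon-nitrogen triple bond of the ylide is likewise double in the product. Each product is a five-membered ring with one nitrogen in it. Around that ring run C7, N9, C1, C4 and C2: C7 bears the fluorophenyl ring, C2 bears the methylene with the changed group, C1 is a ring methylene, and C4 bears its hydrogen.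

The geometries come from B3LYP-D3(BJ)/def2-SVP for both kinds of energy, the harmonic frequencies from the same level; the barriers are told at B3LYP-D3(BJ)/def2-SVP, in the gas phase, all of them; two barriers that lie 1.0 kcal/mol or less apart count as too close to call; for either member a barrier is the height above the separated molecules; a free energy here means 298.15 K and an ideal gas at 1 atm for every molecule; two freely moving molecules have become one body at the saddle point, which trades translation and rotation for vibration, and the free energy counts this trade where the electronic energy does not.

In electronic energy the calculation gives 2.4 kcal/mol for the oxazol-2-yl member and 6.2 kcal/mol for the methoxymethyl member, a gap of 3.8 kcal/mol with the oxazol-2-yl member as the lower.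

In free energy one finds a barrier of 16.3 kcal/mol for the oxazol-2-yl member and of 19.9 kcal/mol for the methoxymethyl member: the two lie 3.6 kcal/mol apart, and the oxazol-2-yl member has the lower barrier.

Going from electronic energy to free energy, the barrier of the oxazol-2-yl member moves by +13.9 kcal/mol, that of the methoxymethyl member by +13.7 kcal/mol; taken as the methoxymethyl member's barrier less the oxazol-2-yl member's, the gap is +3.8 kcal/mol in electronic energy and +3.6 kcal/mol in free energy, a move of 0.2 kcal/mol.

For the 136 pairs counted in this class, which 153 reactions make up, a single barrier moves by a median of 12.6 kcal/mol, the gap of a pair by a median of 0.5 kcal/mol, signs left aside; eight of ten gaps keep within 1.1 kcal/mol; among the 99 pairs with a called gap in electronic energy the order is the same in free energy for 86, the other way round for 1 and too close to call for 12; this pair is among those counted.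

For a further pair of this class, what the gap is in electronic energy serves as the estimate in free energy, and 1.1 kcal/mol is what eight of ten keep within; a barrier by itself moves by 12.6 kcal/mol in the median, at least twice as far as a gap (0.5 kcal/mol); none of these numbers says how accurate the harmonic treatment is.

Worked on this pair: a move of 0.2 kcal/mol, within the 1.1 kcal/mol that eight of ten keep; the order of the two holds, with the oxazol-2-yl member the lower in electronic energy as in free energy.

How often such an estimate holds was counted on some computed cases of the class; for further cases it may hold less often.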